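Note to self: groups go down straight off the drawing of `CC(=O)[CH:8]=[N+:7]=[N-:5].CC[CH:1]=[S:2]>>CC[C@@H:1]1[N:5]=[N:7][C@@H:8](C(C)=O)[S:2]1`. An acetyl group sits on C8 and an ethyl group sits on C1, and each of these two carbons also carries one hydrogen. As drawn, from left to right, this step is a 1,3-dipolar cycloaddition of a diazo compound to a thiocarbonyl group.

On the left, `CC(=O)[CH:8]=[N+:7]=[N-:5]` is the diazo compound: C8 is the carbon end of the chain C8, N7, N5, with a formal plus charge on N7 and a formal minus charge on N5. Its partner `CC[CH:1]=[S:2]` has the thiocarbonyl group, a double bond between C1 and S2. On the right stands one molecule, `CC[C@@H]1N=N[C@@H](C(C)=O)S1`, a ring of five atoms made of one sulfur, two nitrogens and two carbons.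

Two bonds form: C8-S2 joins the diazo carbon to the sulfur, and N5-C1 joins the end nitrogen to the thiocarbonyl carbon. C8-N7 drops to a single bond, and S2-C1 drops to a single bond. The formal charges on N7 and N5 are gone on the product side. S2 had one bonded neighbour on the left and has two in the ring, C1 and C8. Each of those two carbons has a double bond on the left and four single bonds on the right, and each is a stereocentre in the product, drawn with a defined configuration.

For both reaction energies the reactant side's energy is taken off the product side's: a difference between the separate, relaxed molecules of the two sides; throughout this class two molecules become one; a single level serves throughout, B3LYP-D3(BJ)/def2-SVP in the gas phase, for geometries and harmonic frequencies too. A correction of +3.8 kcal/mol leads from this step's reaction energy of -25.3 kcal/mol in electronic energy to -21.5 kcal/mol with zero-point energy. Joining two molecules into one turns part of their free motion into vibrations; each vibration holds zero-point energy even at absolute zero, and the product side carries more of that energy. Across all classes, over 22,029 computed steps in which two molecules become one (none larger than 28 non-hydrogen atoms), the median correction is +4.5 kcal/mol, four in five from +3.4 kcal/mol to +5.6 kcal/mol; where no class is known, add 4.5 kcal/mol to the electronic reaction energy and keep a margin of 1.1 kcal/mol. That margin comes from the classes counted, most of them cycloadditions, and holds less often outside them. +4.0 kcal/mol is the median correction of 71 counted steps of this one class; four in five of them lie from +3.4 kcal/mol to +4.7 kcal/mol; this step's own correction lies inside that range. The reaction energy with zero-point energy of a further step of this class is estimated by its electronic reaction energy plus 4.0 kcal/mol, the margin being 0.7 kcal/mol (how far that range reaches from its median); the margins told here describe the correction's spread, not the reaction energy's accuracy. This step by the coarser rule: -20.8 kcal/mol, against -21.5 kcal/mol from the calculation, a gap of 0.7 kcal/mol, inside that rule's margin of 1.1 kcal/mol. By the class's rule the estimate is -25.3 kcal/mol plus 4.0 kcal/mol, or -21.3 kcal/mol: a gap of 0.2 kcal/mol to the computed -21.5 kcal/mol, inside that rule's margin of 0.7 kcal/mol; on this step the class's rule is the closer of the two.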